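Let us put the step on the board: `O[C@@]12[C@@](CCC3(SCCCS3)C2)(C)[C@@H](/[CH:5]=[CH:2]/C(=O)OC)CC1.C1[CH:1]=[CH:8][CH:7]=[CH:6]1>>C1CC2(C[C@@]3(O)CC[C@H]([C@H:5]4[C@H:1]5[CH:8]=[CH:7][C@@H:6]([C@@H:2]4C(OC)=O)C5)[C@@]13C)SCCCS2`.

The forecaster reasoned that the diene was locked in its reactive shape, which should help keep the barrier down. The forecaster saw the drawings, the bonds that change, the method and what was asked, but no number. It thought that the ester group alone should activate the alkene only moderately, by lowering its acceptor orbital. The forecaster judged C5 to be the electrophilic end of the alkene, and it expected orbital polarization to make C5-C1 run ahead of C2-C6. The forecaster thought that the ring carbon on C5 would donate slightly into the alkene and, probably mistakenly, that this would reduce that polarization, which a donor on C5 should if anything reinforce. It expected the same substituent to hinder close approach of the diene. The two distances should then lie closer together than polarization alone would make them, with C5-C1 still the shorter. The forecaster assumed that the remote dithiane ring and the hydroxyl group would have little direct electronic effect. The forecaster concluded that the substituent at C5 should add to the barrier through lost conjugation and weaker activation, though the first reason is mistaken, as that substituent is attached through a saturated carbon and is not conjugated with the alkene.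

Now we go back to the drawing. C2 carries the ester group, C5 carries a ring carbon, and C1 and C6 are the outer carbons of the diene. In the product, C5-C1 and C2-C6 are new bonds. There, C2-C5, C1-C8 and C7-C6 have dropped to single bonds, and C8-C7 has risen to a double bond.

We turn to the calculation. The drawing shows a Diels-Alder reaction. Both geometries and energies are those of OrbMol v2, a neural network potential. The potential imitates ωB97M-V with def2-TZVPD. A small network taught on similar steps at the potential's target DFT level corrected geometries and energies alike. Barriers count from the two partners' complex, in gas-phase electronic energy.

How high is the climb? The computation returns an 18.5 kcal/mol barrier. The blind forecast of 21.0 kcal/mol for the barrier lies 2.5 kcal/mol over the calculated value. For the step as a whole, we write down an energy change of -23.3 kcal/mol, from one end of the path to the other. The barrier is counted from a single conformer and arrangement of the partners, and a lower one is not ruled out.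

Next we look at the bonds themselves. Wiberg bond orders and charges were taken from GFN2-xTB. Between the alkene carbons we find C2-C5 with a bond order of 1.44 in the transition structure. Around the diene we note C1-C8 with a bond order of 1.42, C8-C7 with a bond order of 1.40 and C7-C6 with a bond order of 1.49. The two new bonds appear as C5-C1 with a bond order of 0.38 and C2-C6 with a bond order of 0.26. For scale, we add a C5-C1 distance of 1.56 Å at the path's product end and a C2-C6 distance of 1.57 Å at the path's end.

Now the distances at the saddle point, one bond at a time. On the side of the ring substituent we have C5-C1 at 2.11 Å in the transition state. The guess of 2.17 Å for C5-C1 is 0.06 Å longer than the calculated value. On the side of the ester group we have a C2-C6 separation of 2.31 Å in the transition state. The forecast of 2.29 Å for C2-C6 is 0.02 Å shorter than the calculated value. The carbonyl group on the alkene lies away from the diene (exo), and the other approach is not told here.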